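Two bonds have to be made in `C[C:2]([CH:9]=[CH2:6])=[CH2:1].COC(=O)C[CH:5]=[O:3]>>COC(=O)C[C@@H:5]1[CH2:6][CH:9]=[C:2](C)[CH2:1][O:3]1`: C6-C5 and C1-O3. C5-O3 drops to a single bond. C6-C9 and C2-C1 each drop to a single bond as well, and C9-C2 rises to a double bond. As drawn, from left to right, this step is a hetero-Diels-Alder reaction of a diene with a heterodienophile.

What do the two sides look like? On the left stand `[CH2:6]=[CH:9][C:2](=[CH2:1])C`, whose C2 carries the methyl group, and `COC(=O)C[CH:5]=[O:3]`, whose C5 carries the ester side chain and is doubly bonded to O3. On the right stands `COC(=O)C[C@@H:5]1[CH2:6][CH:9]=[C:2](C)[CH2:1][O:3]1`, with one six-membered ring running through O3, C5, C6, C9, C2 and C1.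

Where was the geometry found? The saddle point and the minima on both sides were optimised at B3LYP-D3(BJ)/def2-SVP in gas phase. At that saddle point the reacting atoms form a ring of six atoms, and its shape is exo. Every other level named from here on is a single point on those geometries.

How high is the saddle point at the geometry's own level? Energies are given in electronic energy at B3LYP-D3(BJ)/def2-SVP in the gas phase and a barrier is counted from the separated molecules, unless something else is named. The calculation gives a barrier that comes to 18.2 kcal/mol in electronic energy above the separated molecules at B3LYP-D3(BJ)/def2-SVP in the gas phase.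

What does each single point give for this saddle point? The first of them shows a barrier that comes to 21.2 kcal/mol in electronic energy above the separated molecules at M06-2X/6-31G(d)//B3LYP-D3(BJ)/def2-SVP in the gas phase. The next has a barrier that comes to 24.5 kcal/mol in electronic energy above the separated molecules at M06-2X/6-311+G(d,p)//B3LYP-D3(BJ)/def2-SVP in the gas phase. A third single point yields a barrier that comes to 16.6 kcal/mol in electronic energy above the separated molecules at PBE0-D3(BJ)/def2-SVP//B3LYP-D3(BJ)/def2-SVP in the gas phase. The fourth arrives at a barrier that comes to 20.6 kcal/mol in electronic energy above the separated molecules at PBE0-D3(BJ)/def2-TZVP//B3LYP-D3(BJ)/def2-SVP in the gas phase. The last of the series returns a barrier that comes to 27.0 kcal/mol in electronic energy above the separated molecules at ωB97X-D/def2-TZVP//B3LYP-D3(BJ)/def2-SVP in the gas phase.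

What energy separates the two sides of the step? The geometry's own level has a -29.6 kcal/mol reaction energy in electronic energy between the separate, relaxed molecules of the two sides at B3LYP-D3(BJ)/def2-SVP in the gas phase. In the same order as the barriers, the first single point shows a -35.7 kcal/mol reaction energy in electronic energy between the separate, relaxed molecules of the two sides at M06-2X/6-31G(d)//B3LYP-D3(BJ)/def2-SVP in the gas phase. The second yields a -30.3 kcal/mol reaction energy in electronic energy between the separate, relaxed molecules of the two sides at M06-2X/6-311+G(d,p)//B3LYP-D3(BJ)/def2-SVP in the gas phase. The third arrives at a -38.1 kcal/mol reaction energy in electronic energy between the separate, relaxed molecules of the two sides at PBE0-D3(BJ)/def2-SVP//B3LYP-D3(BJ)/def2-SVP in the gas phase. The fourth has a -31.8 kcal/mol reaction energy in electronic energy between the separate, relaxed molecules of the two sides at PBE0-D3(BJ)/def2-TZVP//B3LYP-D3(BJ)/def2-SVP in the gas phase. The series closes with a -27.7 kcal/mol reaction energy in electronic energy between the separate, relaxed molecules of the two sides at ωB97X-D/def2-TZVP//B3LYP-D3(BJ)/def2-SVP in the gas phase.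

How far does each single-point barrier stand from the barrier at the geometry's own level? Taking the levels in the same order, with B3LYP-D3(BJ)/def2-SVP as the reference, M06-2X/6-31G(d)//B3LYP-D3(BJ)/def2-SVP gives a barrier, counted from the separated molecules, that is 3.0 kcal/mol higher, in electronic energy in the gas phase. Next, with B3LYP-D3(BJ)/def2-SVP as the reference, M06-2X/6-311+G(d,p)//B3LYP-D3(BJ)/def2-SVP gives a barrier, counted from the separated molecules, that is 6.3 kcal/mol higher, in electronic energy in the gas phase. For the third single point, with B3LYP-D3(BJ)/def2-SVP as the reference, PBE0-D3(BJ)/def2-SVP//B3LYP-D3(BJ)/def2-SVP gives a barrier, counted from the separated molecules, that is 1.6 kcal/mol lower, in electronic energy in the gas phase. For the fourth, with B3LYP-D3(BJ)/def2-SVP as the reference, PBE0-D3(BJ)/def2-TZVP//B3LYP-D3(BJ)/def2-SVP gives a barrier, counted from the separated molecules, that is 2.4 kcal/mol higher, in electronic energy in the gas phase. And for the last of the series, with B3LYP-D3(BJ)/def2-SVP as the reference, ωB97X-D/def2-TZVP//B3LYP-D3(BJ)/def2-SVP gives a barrier, counted from the separated molecules, that is 8.8 kcal/mol higher, in electronic energy in the gas phase.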